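What can be read off the drawing alone? Take the reaction as drawn: `Cl[C:8]1=[CH:3][CH:2]=[CH:7]C1.c1coc([CH:9]=[O:5])n1>>Cl[C@@:8]12C[C@@H:7]([CH:2]=[CH:3]1)[O:5][C@H:9]2c1ncco1`. The diene `Cl[C:8]1=[CH:3][CH:2]=[CH:7]C1` has chlorine on C8, one of its two ends, and C7, the other end, carries hydrogen. The aldehyde `[O:5]=[CH:9]c1ncco1` brings C9 and O5, and its C9 carries the oxazol-2-yl group. In the second reaction the aldehyde `[O:5]=[CH:9]C1OCCO1` carries the 1,3-dioxolan-2-yl group on C9, and the diene stays the same. That group is the one change. C9 is one end of the new bond C8-C9: the change stands directly on a reacting atom. The other new bond is C7-O5, and O5 is bonded to C9. The reacting atoms form a ring of six atoms, endo in both members.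

What should that change do to the barrier? The forecaster reasoned that a carbonyl would be a poor partner here unless made electron-poor. It argued that the oxazol-2-yl ring would conjugate with the carbonyl and lower its empty orbital. It expected the 1,3-dioxolan-2-yl group to withdraw electrons through the sigma framework alone, with its oxygen lone pairs partly cancelling even that, though this last premise is probably mistaken: a saturated carbon keeps those lone pairs from conjugating with the carbonyl. The forecaster concluded that the oxazol-2-yl member would have the lower barrier, and it guessed a definite size for the gap.

Unless something else is named, barriers are counted from the separated molecules and given in electronic energy, in the gas phase, at ωB97M-V/def2-TZVP//B3LYP-D3(BJ)/def2-SVP. On the order of the two members, the blind forecast that the oxazol-2-yl member would have the lower barrier does not hold: the barrier in electronic energy above the separated molecules at ωB97M-V/def2-TZVP//B3LYP-D3(BJ)/def2-SVP in the gas phase for the oxazol-2-yl member, 17.4 kcal/mol, is higher than that for the 1,3-dioxolan-2-yl member, 13.3 kcal/mol. How wide is the gap in the calculation? The barrier in electronic energy above the separated molecules at ωB97M-V/def2-TZVP//B3LYP-D3(BJ)/def2-SVP in the gas phase of the oxazol-2-yl member lies 4.1 kcal/mol above that of the 1,3-dioxolan-2-yl member. The blind forecast of 2.5 kcal/mol for the gap by which the oxazol-2-yl member would lie below the other, both barriers taken in electronic energy above the separated molecules at ωB97M-V/def2-TZVP//B3LYP-D3(BJ)/def2-SVP in the gas phase, came out 6.6 kcal/mol too large. What do the geometries' own energies give? The barrier in electronic energy above the separated molecules at B3LYP-D3(BJ)/def2-SVP in the gas phase for the 1,3-dioxolan-2-yl member, 8.4 kcal/mol, is lower than that for the oxazol-2-yl member, 14.6 kcal/mol.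

Now the transition states, one bond at a time. The charges are IAO charges and the bond orders are of Wiberg's kind, in the IAO basis, at B3LYP-D3(BJ)/def2-SVP. Which bond has to be looked at with the change in mind? C8-C9 ends on C9, the atom that carries the group. The two members are about the same in the share of its change in bond order that C8-C9 has made, the charge on C8 and the charge on C9, all at the transition state.

That leaves C7-O5. How far has it come in each member? The share of its change in bond order that C7-O5 has made at the transition state of the 1,3-dioxolan-2-yl member, 32%, is smaller than that at the transition state of the oxazol-2-yl member, 47%. And how do the two new bonds stand against each other inside each member? At the transition state of the 1,3-dioxolan-2-yl member, C7-O5 is less advanced than C8-C9; C8-C9 and C7-O5 are about equally far along at the transition state of the oxazol-2-yl member. What charge do the two ends of C7-O5 carry at that point? The charge on O5 at the transition state of the 1,3-dioxolan-2-yl member, -0.49 e, is more negative than that at the transition state of the oxazol-2-yl member, -0.43 e, and the charge on C7 at the transition state of the 1,3-dioxolan-2-yl member, 0.00 e, is more negative than that at the transition state of the oxazol-2-yl member, 0.03 e.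

Where on the path does each saddle point stand? The transition state is central in both members. And where does the path end? The reaction energy in electronic energy between the separate, relaxed molecules of the two sides at ωB97M-V/def2-TZVP//B3LYP-D3(BJ)/def2-SVP in the gas phase for the 1,3-dioxolan-2-yl member, -17.0 kcal/mol, is lower than that for the oxazol-2-yl member, -12.4 kcal/mol.

Does the share of its change in bond order that C7-O5 has made go along with the barrier in this pair?

In this pair the lower barrier in electronic energy above the separated molecules at ωB97M-V/def2-TZVP//B3LYP-D3(BJ)/def2-SVP in the gas phase goes with the smaller share of its change in bond order that C7-O5 has made at the transition state.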